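Let us start at the reactant end of the path, with every bond still as drawn. We have `c1ccc(O[C:4]([S:7][CH2:9][CH:6]=[CH2:5])=[CH2:1])cc1` on the board. C4 is the carbon in the middle of things: it carries the phenoxy oxygen, it is double-bonded to the methylene C1, and it is single-bonded to S7. From S7 an allyl group hangs: the methylene C9, then C6, then the terminal methylene C5, with the double bond drawn between C6 and C5.

Now the product, `c1ccc(O[C:4](=[S:7])[CH2:1][CH2:5][CH:6]=[CH2:9])cc1`. Reading one structure against the other, we find one new bond and one lost bond. C1-C5 forms, joining the two methylene ends. S7-C9 breaks, so the allyl group leaves sulfur. The other four changes are shifts of double bonds. C4-S7 rises to a double bond, and C9-C6 rises to a double bond. C1-C4 drops to a single bond, and C6-C5 drops to a single bond. The phenoxy group stays on C4 throughout and takes no part in the list.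

If we count the atoms round, C1, C4, S7, C9, C6, C5 and back to C1, the reacting atoms form a ring of six at the transition state, and the optimised structure has it as a boat.

What is open, then? How high is the energy at the top? Where along the bond changes does that top lie? Does the path have one stage, or does it stop somewhere on the way? And at the top, which has come further, the cleavage at sulfur or the new carbon-carbon bond?

We need conventions before we walk: energies are given in electronic energy at B3LYP-D3(BJ)/def2-SVP in the gas phase, unless something else is named, and a barrier is counted from the minimum at the reactant end of the path. Also, charges are IAO charges and bond orders are Wiberg bond orders in the IAO basis.

We look at the two ends that have to meet, and at the bond from sulfur to the allyl carbon. In the calculation, 1% into the stretch of the path in which the bonds change, the electronic energy at B3LYP-D3(BJ)/def2-SVP in the gas phase stands at 8.0 kcal/mol above the minimum at the reactant end of the path; C1-C5 is 2.93 Å long (bond order 0.02), S7-C9 is 1.93 Å long (0.88).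

Next we want the top itself, with the same two distances and the same two bond orders. There, 51% into that stretch the energy stands at 20.0 kcal/mol; C1-C5 is 2.30 Å long (bond order 0.33), S7-C9 is 2.39 Å long (0.45). As to its place, the transition state comes at 51% of the stretch of the path in which the bonds change, and judged by how far the bond changes have come, the transition state is central. On the question of which of the two has come further, S7-C9 is further along than C1-C5 at the transition state. The markers along the way can be set side by side: S7-C9 reaches half of its change at 48% of the stretch of the path in which the bonds change, and C1-C5 reaches half of its change at 61% of that stretch.

Is there any resting place between the two ends? The computed profile says that the path has a single stage.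

So how high is the top? Along this path we have a barrier in electronic energy above the minimum at the reactant end of the path at B3LYP-D3(BJ)/def2-SVP in the gas phase that comes to 20.0 kcal/mol. A single-point energy on the same geometries yields a barrier in electronic energy above the minimum at the reactant end of the path at ωB97M-V/def2-TZVP//B3LYP-D3(BJ)/def2-SVP in the gas phase that comes to 27.1 kcal/mol.

That leaves the product side. What we look at there is again the distance between the two methylene carbons and what remains between sulfur and its former allyl carbon: 76% into the stretch of the path in which the bonds change, the electronic energy at B3LYP-D3(BJ)/def2-SVP in the gas phase stands at 11.8 kcal/mol above the minimum at the reactant end of the path; C1-C5 is 1.92 Å long (bond order 0.72), S7-C9 is 2.59 Å long (0.15).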